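Study notes. In `CCC[C:8]#[N+:2][S-:4].CS[CH:7]=[CH2:3]>>CCC[C:8]1=[N:2][S:4][CH2:3][C@@H:7]1SC` the bonds to make are C8-C7 and S4-C3, and no bond is drawn as breaking outright. C7-C3 drops to a single bond, and C8-N2 goes from a triple bond to a double bond, both as drawn. In `CCC[C:8]#[N+:2][S-:4]`, N2 carries the formal plus charge and S4 the formal minus charge, with a propyl chain on C8. In `[CH2:3]=[CH:7]SC`, C7 bears the methylsulfanyl group and C3 is the methylene end. In `CCC[C:8]1=[N:2][S:4][CH2:3][C@@H:7]1SC`, the atoms C8, N2, S4, C3 and C7 make a five-membered ring, the propyl chain stays on C8, the methylsulfanyl group stays on C7, and the formal charges are gone.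

The step drawn here, read from left to right, is a 1,3-dipolar cycloaddition of a nitrile sulfide to an alkene.

The saddle point and the minima on both sides were optimised at B3LYP-D3(BJ)/def2-SVP in the gas phase, and every other level in these notes is a single point on those structures. Note to self: write the level beside every barrier from this saddle point. So the open questions are these. How high is the barrier at the geometry's own level? What do the single points give? How far does each of them stand from the reference?

Convention for these notes: barriers are counted from the separated molecules; unless something else is named they are given in electronic energy, in the gas phase, at B3LYP-D3(BJ)/def2-SVP. The reference case comes out with a barrier in electronic energy above the separated molecules at B3LYP-D3(BJ)/def2-SVP in the gas phase that comes to 5.6 kcal/mol. The single points go in order of their names, one functional name and then the other, and within each name one basis set after another. The opening entry is a barrier in electronic energy above the separated molecules at B3LYP/6-31G(d)//B3LYP-D3(BJ)/def2-SVP in the gas phase that comes to 16.4 kcal/mol. Its partner in the same family is a barrier in electronic energy above the separated molecules at B3LYP-D3(BJ)/def2-TZVP//B3LYP-D3(BJ)/def2-SVP in the gas phase that comes to 9.0 kcal/mol. The other family of levels opens with a barrier in electronic energy above the separated molecules at M06-2X/6-31G(d)//B3LYP-D3(BJ)/def2-SVP in the gas phase that comes to 10.3 kcal/mol. The next basis set in that family brings a barrier in electronic energy above the separated molecules at M06-2X/6-311+G(d,p)//B3LYP-D3(BJ)/def2-SVP in the gas phase that comes to 10.7 kcal/mol. That family closes with a barrier in electronic energy above the separated molecules at M06-2X/def2-TZVP//B3LYP-D3(BJ)/def2-SVP in the gas phase that comes to 12.5 kcal/mol.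

Now the product end of the step, in the same order, with the reference in front. For the reference, the step has a reaction energy of -43.2 kcal/mol in electronic energy between the separate, relaxed molecules of the two sides at B3LYP-D3(BJ)/def2-SVP in the gas phase. The opening single point assigns it a reaction energy of -34.3 kcal/mol in electronic energy between the separate, relaxed molecules of the two sides at B3LYP/6-31G(d)//B3LYP-D3(BJ)/def2-SVP in the gas phase. Its partner assigns it a reaction energy of -39.2 kcal/mol in electronic energy between the separate, relaxed molecules of the two sides at B3LYP-D3(BJ)/def2-TZVP//B3LYP-D3(BJ)/def2-SVP in the gas phase. In the other family, the list starts with a reaction energy of -46.9 kcal/mol in electronic energy between the separate, relaxed molecules of the two sides at M06-2X/6-31G(d)//B3LYP-D3(BJ)/def2-SVP in the gas phase. Then there is a reaction energy of -44.8 kcal/mol in electronic energy between the separate, relaxed molecules of the two sides at M06-2X/6-311+G(d,p)//B3LYP-D3(BJ)/def2-SVP in the gas phase. The list ends with a reaction energy of -42.8 kcal/mol in electronic energy between the separate, relaxed molecules of the two sides at M06-2X/def2-TZVP//B3LYP-D3(BJ)/def2-SVP in the gas phase.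

Back to the saddle point for the last question: how far does each barrier stand from the reference? Same order once more, one line per single point. In electronic energy in the gas phase, the change from B3LYP-D3(BJ)/def2-SVP to B3LYP/6-31G(d)//B3LYP-D3(BJ)/def2-SVP raises the barrier, counted from the separated molecules, by 10.8 kcal/mol. Then, in electronic energy in the gas phase, the change from B3LYP-D3(BJ)/def2-SVP to B3LYP-D3(BJ)/def2-TZVP//B3LYP-D3(BJ)/def2-SVP raises the barrier, counted from the separated molecules, by 3.4 kcal/mol. Over in the other family, in electronic energy in the gas phase, the change from B3LYP-D3(BJ)/def2-SVP to M06-2X/6-31G(d)//B3LYP-D3(BJ)/def2-SVP raises the barrier, counted from the separated molecules, by 4.7 kcal/mol. Next, in electronic energy in the gas phase, the change from B3LYP-D3(BJ)/def2-SVP to M06-2X/6-311+G(d,p)//B3LYP-D3(BJ)/def2-SVP raises the barrier, counted from the separated molecules, by 5.1 kcal/mol. And to close the list, in electronic energy in the gas phase, the change from B3LYP-D3(BJ)/def2-SVP to M06-2X/def2-TZVP//B3LYP-D3(BJ)/def2-SVP raises the barrier, counted from the separated molecules, by 7.0 kcal/mol.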